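What can be claimed from the drawing alone? Here is the drawing: `CC(=O)Nc1ccc(S(=O)(=O)N[C@H:5]2CO[C@@H]3[C@@H](Nc4nccc(-c5ccccc5)n4)CO[C@@H]32)cc1.O=C1c2ccccc2C(=O)[N:7]1[O:8]>>CC(=O)Nc1ccc(S(=O)(=O)N[C:5]2CO[C@@H]3[C@@H](Nc4nccc(-c5ccccc5)n4)CO[C@@H]32)cc1.O=C1c2ccccc2C(=O)[N:7]1[OH:8]`. The substrate is built from two fused five-membered rings, each with one ether oxygen. C5 carries H5 and a sulfonamide nitrogen. Its other two neighbours are a methylene carbon bonded to an ether oxygen and a ring-fusion carbon that bears the ether oxygen of the second ring. In the phthalimide oxyl, O8 is bonded to N7 alone, and N7 sits between two carbonyl groups. The drawing shows a hydrogen atom transfer to the phthalimide N-oxyl radical.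

What has to change? C5-H5 breaks and H5-O8 forms. In the product, C5 is drawn with three bonds, to the sulfonamide nitrogen, the methylene carbon and the ring-fusion carbon, and O8 holds the former H5. The drawing leaves the lengths open, so what has to be known next is how long each bond is at the transition state. The substrate side has C5-H5 measuring 1.09 Å in the path's first minimum. The saddle point shows lengths of 1.25 Å for H5-O8 and 1.32 Å for C5-H5. On the product side, the calculation yields H5-O8 measuring 0.98 Å in the path's last minimum.

N7-O8 is drawn single on both sides. Does the drawing tell the whole story of that bond? The optimised structures show an N7-O8 separation of 1.25 Å at the reactant end of the path, N7-O8 at 1.32 Å at the saddle point and N7-O8 at 1.36 Å at the path's product end.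

Lengths give no energy, so what is the barrier, and where does the step finish? Values are gas-phase electronic energy, measured from the two partners' complex. Behind both geometries and energies stands the neural network potential OrbMol v2. The potential imitates ωB97M-V/def2-TZVPD. Electronic energies were corrected by a small network taught on like steps at the potential's target DFT level. For this step, the calculation returns a barrier of 22.7 kcal/mol. The step closes with an energy change of 7.1 kcal/mol between the two end minima, with the products together as one complex. The barrier counts from one conformer and arrangement of the partners, and a lower one may exist. Zero-point energy is not part of the electronic energies, and a hydrogen moves in this step. The drawing leaves out a hydrogen bond from the former H5 to a bridging oxygen (two bonds from C5), present at the end.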